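Question: for the step `C=C1[C-:6](C)[C@@H:4](O)[N+:9]1=C>>C=C(/[C:6](C)=[CH:4]\O)[N:9]=C`, what is the barrier in each of two kinds of calculation, and what does that say for a next step of its kind? The bonds that change in this step: a carbon-nitrogen bond breaks and a carbon-carbon single bond becomes a double bond; the members of its class, steps that start from one molecule, drawn from a public data set and recomputed here, share this pattern. The sorting looks at the changing bonds and at which of them share an atom, at nothing beyond in the molecule; the members hold up to 10 non-hydrogen atoms. C4 carries a hydroxy group and one hydrogen, and it is bonded to C6 and N9. C6 carries a methyl group and a formal negative charge, and its third bond runs to an unlabelled ring carbon. N9 carries a formal positive charge and a double bond to a methylene end, and it is bonded to that same unlabelled carbon, which bears an exocyclic methylene group. The reactant is a four-membered ring of three carbons and one nitrogen; its two formal charges cancel, so the molecule is neutral overall. In the step, C4-N9 breaks, which opens the ring, and C6-C4 rises to a double bond. The product is an open-chain enol and imine with no formal charges: C4 now bears the hydroxy group, a hydrogen and the double bond to C6, and N9 bears a double bond to the methylene end and a single bond to the unlabelled carbon. Gas phase, electronic energies, barriers from the minimum at the reactant end of the path; the geometries come from B3LYP-D3(BJ)/def2-SVP. 12.3 kcal/mol at M06-2X/def2-TZVP, 11.2 kcal/mol at ωB97M-V/def2-TZVP: this step's barrier moves by -1.1 kcal/mol between the two. The class's own record, 87 steps computed alike: a median move of -0.9 kcal/mol, eight of ten from -1.5 kcal/mol to -0.3 kcal/mol: this step lies inside that span. Take the barrier at M06-2X/def2-TZVP of a next step computed alike and add the median of its class; the barrier at ωB97M-V/def2-TZVP should lie within 0.6 kcal/mol of that: the sum lay that near in eight of ten or more of the steps counted. Taken as it is, this step's barrier at M06-2X/def2-TZVP misses the one at ωB97M-V/def2-TZVP by 1.1 kcal/mol; with the median added the sum reads 11.4 kcal/mol and misses by 0.2 kcal/mol: within the allowance. The 87 steps counted include this step.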